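`CC(=O)[CH:1]=[N+:8]=[N-:3].COC(=O)[C:2]#[N:6]`

The ring to watch has five atoms, C1, N8, N3, N6 and C2, and it stands on the product side of `CC(=O)[CH:1]=[N+:8]=[N-:3].COC(=O)[C:2]#[N:6]>>COC(=O)[C:2]1=[N:6][N:3]=[N:8][C@H:1]1C(C)=O`. The step drawn here, read from left to right, is a 1,3-dipolar cycloaddition of a diazo compound to a cyano group. On the left are two separate molecules. One is the diazo ketone `CC(=O)[CH:1]=[N+:8]=[N-:3]`, whose chain of C1, N8 and N3 carries a formal plus charge on N8 and a formal minus charge on N3. The other is `COC(=O)[C:2]#[N:6]`, a cyano group with C2 as its carbon and N6 as its nitrogen, attached to a methyl ester group. On the right is one molecule, `COC(=O)[C:2]1=[N:6][N:3]=[N:8][C@H:1]1C(C)=O`, whose ring holds two carbons and three nitrogens. Two bonds form: C1-C2 joins the carbon end of the diazo chain to the cyano carbon, and N3-N6 joins the terminal nitrogen of that chain to the cyano nitrogen. In the drawing, no bond breaks outright. C1-N8 drops to a single bond. C2-N6, a triple bond on the left, drops to a double bond. The formal charges on N8 and N3 are gone on the right. C1 bears the acetyl group and a hydrogen, and in the product it is a saturated ring carbon drawn with one definite configuration. C2 bears the methyl ester group, while N3 and N6 bear no substituent. Everything here is at B3LYP-D3(BJ)/def2-SVP in the gas phase, the geometries and harmonic frequencies too; throughout this class two molecules become one; a reaction energy here is the product side's energy less the reactant side's, taken between the separate, relaxed molecules of the two sides; each species counts as an ideal gas at 1 atm, 298.15 K. A correction of +15.8 kcal/mol leads from this step's reaction energy of -7.4 kcal/mol in electronic energy to 8.4 kcal/mol in free energy. The entropy term alone comes to +13.6 kcal/mol: the product is one molecule where two moved and turned freely, and that motion is now vibration; the rest of the correction, +2.2 kcal/mol, is zero-point energy and thermal enthalpy. Across all classes, over 22,021 computed steps in which two molecules become one (none larger than 28 non-hydrogen atoms), the middle one of the corrections is +18.1 kcal/mol; four in five stay between +16.1 kcal/mol and +19.7 kcal/mol; without a class to go by, the estimate is the electronic reaction energy plus 18.1 kcal/mol, give or take 2.0 kcal/mol. That margin comes from the classes counted, most of them cycloadditions, and does not hold for every class: many steps that join two molecules add only about 15 kcal/mol. +17.2 kcal/mol is the median correction of 63 counted steps of this one class; four in five of them lie from +15.9 kcal/mol to +17.8 kcal/mol; this step's own correction lies under that range. Knowing the class sharpens the estimate: add 17.2 kcal/mol to the electronic reaction energy of a further step to reach the one in free energy, margin 1.3 kcal/mol, that range's farthest reach from its median; both margins are on the correction between the two kinds of energy, neither on the level's own error. Here the rule by the count of molecules yields 10.7 kcal/mol and the calculation 8.4 kcal/mol: a gap of 2.3 kcal/mol, outside that rule's margin of 2.0 kcal/mol. The class's rule on this step: -7.4 kcal/mol plus 17.2 kcal/mol gives 9.8 kcal/mol, 1.4 kcal/mol from the computed 8.4 kcal/mol, outside the class's margin of 1.3 kcal/mol; of the two the class's rule lands nearer.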